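`O=C(C(F)(F)F)[C:4]1=[CH:5][CH2:7][CH2:1]1>>O=C(C(F)(F)F)[C:4]([CH:5]=[CH2:7])=[CH2:1]`

`CC(=O)c1ccc([C:4]2=[CH:5][CH2:7][CH2:1]2)cc1>>CC(=O)c1ccc([C:4]([CH:5]=[CH2:7])=[CH2:1])cc1`

The two reactions drawn here belong to one class: read from left to right, each is an electrocyclic ring opening of a cyclobutene.

Both reactions start from the same core: a four-membered carbon ring with one double bond in it and one substituent on an alkene carbon. In the labelled drawing the ring runs C4, C5, C7, C1, with the double bond between C4 and C5, and with C7 and C1 as its two methylene carbons. In both reactions the one bond that breaks is C7-C1, and no new bond forms. C5-C7 rises to a double bond, C4-C1 rises to a double bond, and C5-C4 drops to a single bond. The one group that is changed sits on C4, an atom of the ring double bond that keeps all its neighbours and stands next to C1, an end of the breaking bond. In the trifluoroacetyl member, C4 carries a ketone carbonyl whose other side is a trifluoromethyl group. In the 4-acetylphenyl member, C4 carries a benzene ring, and an acetyl group stands at the position of that ring opposite C4. Each product is an open-chain diene, with methylene ends at C1 and C7, and with the group of its member on C4.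

No structure is optimised anew for either level: the geometries are those of B3LYP-D3(BJ)/def2-SVP; the zero of both barriers is the reactant at its lowest located minimum; the numbers compared are electronic energies in the gas phase; which barrier is the lower is said only for gaps over 1.0 kcal/mol.

The trifluoroacetyl member comes to a barrier of 34.1 kcal/mol at B3LYP-D3(BJ)/def2-SVP, the 4-acetylphenyl member to one of 35.5 kcal/mol; the trifluoroacetyl member's is the lower by 1.4 kcal/mol.

For the trifluoroacetyl member the barrier at ωB97M-V/def2-TZVP is 36.1 kcal/mol, for the 4-acetylphenyl member it is 37.2 kcal/mol; between the two lies a gap of 1.1 kcal/mol, the trifluoroacetyl member being the lower.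

The change from B3LYP-D3(BJ)/def2-SVP to ωB97M-V/def2-TZVP moves the trifluoroacetyl member's barrier by +2.0 kcal/mol and the 4-acetylphenyl member's by +1.7 kcal/mol; the 4-acetylphenyl member's barrier less the trifluoroacetyl member's makes a gap of +1.4 kcal/mol before the change and of +1.1 kcal/mol after, a move of 0.3 kcal/mol.

Taking the counted pairs of the class together, 177 pairs of 120 reactions, barriers move by 2.3 kcal/mol in the median, gaps by 0.3 kcal/mol, each taken without its sign; in eight of ten pairs the gap moves by 1.1 kcal/mol at most; of the 110 pairs whose gap is called at B3LYP-D3(BJ)/def2-SVP, the order at ωB97M-V/def2-TZVP is the same in 99, the reverse in none and too close to call in 11; the count takes in this pair too.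

As for a further pair of this class, take the gap at B3LYP-D3(BJ)/def2-SVP as the estimate of the gap at ωB97M-V/def2-TZVP, usually to within 1.1 kcal/mol; against a gap's 0.3 kcal/mol, a barrier's own median move is 2.3 kcal/mol: twice as much or more; what is counted is what the change of level does to a pair's gap, not the error of either level.

For this pair the gap's move is 0.3 kcal/mol: within the 1.1 kcal/mol that covers eight cases of ten; the pair's order holds: the trifluoroacetyl member has the lower barrier at B3LYP-D3(BJ)/def2-SVP and at ωB97M-V/def2-TZVP.

How often such an estimate holds was counted on some computed cases of the class; for further cases it may hold less often.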